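The forecaster could see two drawn structures, the labelled atoms, and the bonds said to change; no energy, no distance and no optimised geometry was available to it. The reactant `C[C:9]1=[C:4](N)[N:1]=[N:3][CH2:6]1` is a five-membered ring. In it the methylene carbon C6 is joined to the azo nitrogen N3 on one side and to C9 on the other, C9 carries a methyl group, and C4 carries an amino group and is bonded to N1. The product `C[C:9]([C:4](N)=[N+:1]=[N-:3])=[CH2:6]` is an open chain. The bond C6-N3 breaks, C4-C9 drops to a single bond, C4-N1 rises to a double bond, the two nitrogen atoms stay on C4 as a terminal diazo group with a formal positive charge on N1 and a formal negative charge on N3, and C6 becomes the methylene end of an alkene to C9.

From this the forecaster reasoned that the ring carbon-carbon double bond, the azo double bond and the breaking single bond would reorganise in one pericyclic event. The forecaster argued that closures of open diazo chains to rings of this type should release energy, so that the opening would have to cost energy. On that ground it expected a transition state close in appearance to the open chain, with the breaking bond stretched a long way. For the barrier, the forecaster thought that the loss of a single bond and of cyclic delocalisation would keep it high, but was mistaken about the delocalisation, since the saturated carbon C6 already interrupts conjugation around the ring. The forecaster assumed that donation from the amino lone pair into the developing diazo unit would steady the open form (probably a mistake, as a π donor on the electron-rich diazo carbon is usually destabilising), and that this would trim the barrier somewhat.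

The geometry comes before the energy. The optimised ring has C6-N3 measuring 1.47 Å at the reactant end of the path, and the saddle point, characterised by a single imaginary frequency of 438i cm-1, has C6-N3 measuring 2.30 Å at the transition state. On this distance, the forecast of 2.20 Å for C6-N3 is 0.10 Å shorter than the calculated value and counts as a hit.

How far the electronic reorganisation has come is a question for bond orders; by bond order is meant the Wiberg bond order in the IAO basis, by charge the IAO charge, at B3LYP-D3(BJ)/def2-SVP. The saddle point shows a bond order of 0.39 for C6-N3 at the transition state and a bond order of 2.11 for N1-N3. In the carbon skeleton the analysis finds a bond order of 1.47 for C6-C9 beside a bond order of 1.33 for C4-C9. Expressed as progress, C6-N3 has made 67% of its change in bond order. As to the course of the reaction, the path runs in one stage. Regarding the position of the saddle point along that course, the blind forecast that the transition state would be late holds: the transition state is late.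

The charges at the two ends of the breaking bond can be followed as well. The nitrogen end is described by N3 with a charge of -0.13 e at the reactant end of the path and N3 with a charge of -0.11 e at the transition state. The carbon end is described by C6 with a charge of -0.17 e at the reactant end of the path and C6 with a charge of -0.35 e at the transition state.

There remain the energies, and a convention is needed: energies are given in electronic energy at ωB97M-V/def2-TZVP//B3LYP-D3(BJ)/def2-SVP in the gas phase, unless something else is named, and a barrier is counted from the minimum at the reactant end of the path. For the opening as a whole the calculation yields a reaction energy in electronic energy between the minima at the two ends of the path at ωB97M-V/def2-TZVP//B3LYP-D3(BJ)/def2-SVP in the gas phase that comes to 22.7 kcal/mol. The climb to the saddle point is a barrier in electronic energy above the minimum at the reactant end of the path at ωB97M-V/def2-TZVP//B3LYP-D3(BJ)/def2-SVP in the gas phase that comes to 43.3 kcal/mol. The blind forecast of 29.0 kcal/mol for the barrier in electronic energy above the minimum at the reactant end of the path at ωB97M-V/def2-TZVP//B3LYP-D3(BJ)/def2-SVP in the gas phase lies 14.3 kcal/mol under the calculated value.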